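The question is how high the barrier is and how long the two changing bonds are at the transition state of the step `c1cc(ccc1/C=C1/C(=O)N(C(S1)=S)[C@H]([C:3](=O)[O-:1])C)N(C)C.[CH2:5](C=C)[Br:2]>>C=C[CH2:5][O:1][C:3](=O)[C@@H](N1C(=O)/C(=C/c2ccc(N(C)C)cc2)SC1=S)C.[Br-:2]`. The change drawn is a halide displacement at carbon by a carboxylate.

The forecaster could see the structures and the bonds that change, but it could see no number of the calculation. In the drawn structures the substrate bears a carboxylate group with O1 on C3, and the allyl bromide bears Br2 on the methylene carbon C5. The vinyl group stands next to C5. The substrate also holds a five-membered ring of three carbons, one nitrogen and one sulfur. The bond O1-C5 forms and the bond C5-Br2 breaks.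

The forecaster reasoned that a carboxylate would spread its charge over two oxygens and would be a moderate nucleophile, weaker than an alkoxide. It argued that this should raise the barrier somewhat. The forecaster argued that the neighbouring ring would draw off a little electron density and that this would leave the carboxylate slightly less basic. The forecaster expected the vinyl group to help the transition state through overlap of its pi system with the bonds at C5, and it expected bromide to be a good leaving group. The forecaster concluded that these opposing effects would leave a real barrier between the partners. The forecaster reasoned that the strong carbon-oxygen bond of an ester and a bromide at ease with charge would give a step that releases energy. It inferred that O1-C5 would be long at the saddle point and that C5-Br2 would show a moderate stretch.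

Now to the calculation. Geometries and energies rest on a neural network potential, OrbMol v2. Gas-phase electronic energy is meant, counted from the partners' complex, unless said otherwise.

The calculation gives the step a barrier that comes to 13.4 kcal/mol, and the blind forecast of 12.0 kcal/mol for the barrier proved 1.4 kcal/mol too low. The path started from a single initial conformer.

What do the bonds around C5 look like at the saddle point? The atoms at that carbon form an angle O1-C5-Br2 of 166° in the transition structure. GFN2-xTB supplied charges and Wiberg bond orders. The optimised structure has an O1-C5 bond order of 0.26 at the transition state and a C5-Br2 bond order of 0.49. On the other side of O1 stands a C3-O1 bond order of 1.42.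

And the lengths of the two bonds? The allyl bromide has a C5-Br2 length of 1.99 Å in the path's first minimum. The breaking bond then stands as C5-Br2 at 2.47 Å at the transition state, and the forecast of 2.33 Å for C5-Br2 turned out 0.14 Å too short. The ester has an O1-C5 distance of 1.46 Å in the path's last minimum. Set beside it is O1-C5 at 2.08 Å at the saddle point, and the guess of 2.03 Å for O1-C5 came out 0.05 Å too short. The potential imitates ωB97M-V with def2-TZVPD.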